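In `C[CH:9]=[N+:2]=[N-:6].C/[N:4]=[CH:8]/CC(F)F>>C[C@H:9]1[N:2]=[N:6][N:4](C)[C@@H:8]1CC(F)F`, the new bonds are C9-C8 and N6-N4; C9-N2 drops to a single bond and C8-N4 drops to a single bond.

As drawn, from left to right, this step is a 1,3-dipolar cycloaddition of a diazo compound to an imine.

What does the diazo compound bring to the step? In `C[CH:9]=[N+:2]=[N-:6]`, C9 carries a methyl group and one hydrogen and is double-bonded to N2. N2 bears the formal positive charge and is double-bonded to the terminal N6, which bears the formal negative charge.

What does the imine bring? In `C/[N:4]=[CH:8]/CC(F)F`, N4 carries a methyl group and is double-bonded to C8. C8 carries one hydrogen and a methylene group, and that methylene group bears the difluoromethyl group.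

What stands on the product side? The two molecules have become the single molecule `C[C@H:9]1[N:2]=[N:6][N:4](C)[C@@H:8]1CC(F)F`, a five-membered ring that runs C9, N2, N6, N4, C8 and closes back to C9. It carries no formal charges. N4 has three single bonds: to its methyl group, to N6 and to C8. C9 and C8 are neighbouring stereocentres, each with one hydrogen.

Electronic energies in the gas phase are used throughout; reaction energies are differences between the separate, relaxed molecules of the two sides; both levels are run on one set of geometries, from B3LYP-D3(BJ)/def2-SVP.

This step's reaction energy is -28.9 kcal/mol at B3LYP-D3(BJ)/def2-SVP and -22.4 kcal/mol at B3LYP-D3(BJ)/def2-TZVP; the shift is +6.5 kcal/mol.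

Over 68 counted steps of this class, the median shift is +6.8 kcal/mol, with eight of ten between +5.6 kcal/mol and +8.4 kcal/mol; this step is among those counted and lies inside that span.

For a further step in this class, its reaction energy at B3LYP-D3(BJ)/def2-SVP plus 6.8 kcal/mol stands for the one at B3LYP-D3(BJ)/def2-TZVP, allowing 1.6 kcal/mol, as far as that span reaches from the median; it is the shift's spread that the margin measures: how near either level comes to the true value is another matter.

This step by the rule: -28.9 kcal/mol plus 6.8 kcal/mol comes to -22.1 kcal/mol, against -22.4 kcal/mol at B3LYP-D3(BJ)/def2-TZVP; the difference, 0.3 kcal/mol, is inside the margin. This step's reaction energy is better taken from ωB97M-V/def2-TZVP, which on the same geometries gives -30.9 kcal/mol.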